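`CC(=O)c1cccc([C:9]2=[CH:8][C:5](=[O:4])[C:2](=[O:3])[O:6]2)c1`

The reactant is built on a five-membered ring of O6, C2, C5, C8 and C9. C2 bears the exocyclic oxygen O3 and stands between the ring oxygen O6 and C5, which carries the second exocyclic oxygen O4. C8 bears one hydrogen, and C9, joined to C8 by the ring double bond, carries a benzene ring with an acetyl group in the meta position. The step as drawn runs `CC(=O)c1cccc([C:9]2=[CH:8][C:5](=[O:4])[C:2](=[O:3])[O:6]2)c1>>CC(=O)c1cccc([C:9]([CH:8]=[C:5]=[O:4])=[O:6])c1.[C-:2]#[O+:3]`. As drawn, from left to right, this step is a loss of carbon monoxide from a furan-2,3-dione to an alpha-oxoketene. Two bonds break, O6-C2 and C2-C5, and C2 departs with O3. O6-C9 rises to a double bond, C5-C8 rises to a double bond, C2-O3 rises to a triple bond, and C8-C9 drops to a single bond. How high is the saddle point of this step? What does its height come to in each kind of energy, and from which minimum is it counted?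

Throughout, energies are given in electronic energy at ωB97M-V/def2-TZVP//B3LYP-D3(BJ)/def2-SVP in the gas phase, unless something else is named, and a barrier is counted from the reactant at its lowest located minimum. On that footing the step has a barrier in electronic energy above the reactant at its lowest located minimum at ωB97M-V/def2-TZVP//B3LYP-D3(BJ)/def2-SVP in the gas phase that comes to 27.7 kcal/mol. Zero-point energy is the first term to enter, and with it the step shows a barrier in electronic energy with zero-point energy above the reactant at its lowest located minimum at ωB97M-V/def2-TZVP//B3LYP-D3(BJ)/def2-SVP in the gas phase that comes to 25.0 kcal/mol. The enthalpy of activation is the enthalpy difference between the transition state and the reactant, the heat taken up at constant pressure in reaching the saddle point. Next comes a barrier in enthalpy above the reactant at its lowest located minimum at ωB97M-V/def2-TZVP//B3LYP-D3(BJ)/def2-SVP in the gas phase that comes to 25.7 kcal/mol. Free energy is the following kind, with a barrier in free energy (harmonic, 1 atm) above the reactant at its lowest located minimum at ωB97M-V/def2-TZVP//B3LYP-D3(BJ)/def2-SVP in the gas phase that comes to 23.7 kcal/mol. The treatment of the low modes is a further choice, and the same saddle point then has a barrier in free energy (low modes after Grimme, 1 atm) above the reactant at its lowest located minimum at ωB97M-V/def2-TZVP//B3LYP-D3(BJ)/def2-SVP in the gas phase that comes to 24.1 kcal/mol. Seen as a shift, going from electronic energy to free energy (low modes after Grimme, 1 atm) at B3LYP-D3(BJ)/def2-SVP in the gas phase lowers the barrier, counted from the reactant at its lowest located minimum, by 3.6 kcal/mol. The standard state comes next, and the harmonic treatment carries a barrier in free energy (harmonic, 1 M) above the reactant at its lowest located minimum at ωB97M-V/def2-TZVP//B3LYP-D3(BJ)/def2-SVP in the gas phase that comes to 23.7 kcal/mol. Beside it stands a barrier in free energy (low modes after Grimme, 1 M) above the reactant at its lowest located minimum at ωB97M-V/def2-TZVP//B3LYP-D3(BJ)/def2-SVP in the gas phase that comes to 24.1 kcal/mol.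

Where does the count begin? One molecule enters this step, and each barrier so far starts from the reactant at its lowest located minimum. The minimum at the reactant end of the path is a starting point of its own, and from it the step has a barrier in electronic energy above the minimum at the reactant end of the path at ωB97M-V/def2-TZVP//B3LYP-D3(BJ)/def2-SVP in the gas phase that comes to 27.6 kcal/mol.

Where does the step lead? The path ends with an 11.6 kcal/mol reaction energy in electronic energy between the minima at the two ends of the path at ωB97M-V/def2-TZVP//B3LYP-D3(BJ)/def2-SVP in the gas phase. The step carries an 18.2 kcal/mol reaction energy in electronic energy between the minima at the two ends of the path at B3LYP-D3(BJ)/def2-SVP in the gas phase.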